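The 4-acetylphenyl member is drawn as `CC(=O)c1ccc([C:10]2=[C:2](Cl)[C:5](=[O:1])[C:3](=[O:7])[O:8]2)cc1>>CC(=O)c1ccc([C:10]([C:2](Cl)=[C:5]=[O:1])=[O:8])cc1.[C-:3]#[O+:7]`, and the trimethylsilyl member as `C[Si](C)(C)[C:10]1=[C:2](Cl)[C:5](=[O:1])[C:3](=[O:7])[O:8]1>>C[Si](C)(C)[C:10]([C:2](Cl)=[C:5]=[O:1])=[O:8].[C-:3]#[O+:7]`. One class holds both reactions shown: taken from left to right as drawn, either one is a loss of carbon monoxide from a furan-2,3-dione to an alpha-oxoketene.

One group is exchanged between the two structures: the substituent on C10, a 4-acetylphenyl group in the 4-acetylphenyl member and a trimethylsilyl group in the trimethylsilyl member. The left-hand side of each reaction is a single molecule with a five-membered ring. That ring runs from O8 through C10, C2, C5 and C3, and C3 closes it onto O8. C10 and C2 share a double bond, C2 carries the chlorine, and C5 and C3 are carbonyl carbons bearing O1 and O7. The right-hand side holds two molecules: an open-chain ketene with a ketone on it, and carbon monoxide, made up of C3 and O7. In both reactions O8-C3 and C3-C5 break. No pair of atoms is newly joined; the new bonding lies between atoms already linked. O8-C10 rises to a double bond, making C10 a ketone carbon. C5-C2 rises to a double bond, which gives the ketene end of C2, C5 and O1. C2-C10 drops to a single bond, and C3-O7 rises to the triple bond of carbon monoxide. On both sides the changed group sits directly on C10, an atom whose bonds change. In the trimethylsilyl member silicon is the atom bonded to C10. In the 4-acetylphenyl member a benzene ring carbon is, and the acetyl group stands at the para position of that ring, away from the atoms whose bonds change.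

Which member has the lower, that is the more negative, reaction energy is said only for differences above 1.0 kcal/mol; the structures of reactants and products were optimised once, at B3LYP-D3(BJ)/def2-SVP, and both levels use them; a reaction energy is, for both members, the difference between the separate, relaxed molecules of the two sides, left-hand side subtracted from right-hand side; what is compared throughout is the electronic reaction energy in the gas phase. At M06-2X/def2-TZVP the 4-acetylphenyl member shows a reaction energy of 21.5 kcal/mol, the trimethylsilyl member one of 23.2 kcal/mol; the two differ by 1.7 kcal/mol, with the 4-acetylphenyl member the lower. For the reaction energy at ωB97M-V/def2-TZVP the calculation returns 20.1 kcal/mol for the 4-acetylphenyl member and 22.8 kcal/mol for the trimethylsilyl member: the 4-acetylphenyl member is lower in reaction energy by 2.7 kcal/mol. On paper, the trimethylsilyl member's reaction forwards and the 4-acetylphenyl member's backwards add up to an exchange, whose energy is the trimethylsilyl member's reaction energy less the 4-acetylphenyl member's. The shifts from M06-2X/def2-TZVP to ωB97M-V/def2-TZVP are -1.4 kcal/mol (the 4-acetylphenyl member) and -0.4 kcal/mol (the trimethylsilyl member); the difference reads +1.7 kcal/mol at M06-2X/def2-TZVP and +2.7 kcal/mol at ωB97M-V/def2-TZVP and so changes by 1.0 kcal/mol. The count for this class covers 345 pairs built from 238 reactions: this change of level shifts a reaction energy by 0.6 kcal/mol and the difference within a pair by 0.2 kcal/mol, median sizes; in eight pairs out of ten the difference changes by at most 0.7 kcal/mol; of 197 pairs with a lower member at M06-2X/def2-TZVP, that member is still the lower at ωB97M-V/def2-TZVP in 184, the other one in none, and the call is too close in 13; this pair was itself counted. For one more pair from the class, the difference at M06-2X/def2-TZVP is kept as the estimate at ωB97M-V/def2-TZVP, with 0.7 kcal/mol either way covering eight cases out of ten; the ranking is kept in 184 of 197 ranked pairs; for a single reaction energy the median shift is 0.6 kcal/mol, two times the difference's 0.2 kcal/mol or more; the 0.7 kcal/mol reflects how the differences scatter, not how accurate either level is. In this pair the difference changes by 1.0 kcal/mol, outside the rule's 0.7 kcal/mol; the 4-acetylphenyl member stays the lower member, at M06-2X/def2-TZVP and at ωB97M-V/def2-TZVP.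

How often such an estimate holds was counted on some computed cases of the class; for further cases it may hold less often.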